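Which bonds change in the step `CC[C:1]#[N+:9][C-:4](C)C.CN(C)[C:7]#[N:2]>>CC[C:1]1=[N:9][C:4](C)(C)[N:2]=[C:7]1N(C)C`, and what barrier does it have?

In `CC[C:1]#[N+:9][C-:4](C)C`, an ethyl group sits on C1 and two methyl groups sit on C4, and N9 stands between these two carbons; N9 carries the formal positive charge and C4 the formal negative charge. In `CN(C)[C:7]#[N:2]`, a dimethylamino group sits on C7, and C7 is joined by a triple bond to the terminal N2. The step drawn here, read from left to right, is a 1,3-dipolar cycloaddition of a nitrile ylide to a cyano group.

Two bonds form, both between the two molecules: C1-C7 joins the carbon bearing the ethyl group to the cyano carbon, and C4-N2 joins the carbon bearing the two methyl groups to the cyano nitrogen. The C7-N2 triple bond becomes a double bond, and the triple bond of the ylide between its carbon and nitrogen becomes a double bond as well. The formal charges on N9 and C4 are gone in the neutral product. New in `CC[C:1]1=[N:9][C:4](C)(C)[N:2]=[C:7]1N(C)C` is the five-membered ring closed by the two new bonds; C1 now bears the ethyl group, C7 the dimethylamino group, and C4 the two methyl groups between N9 and N2.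

Both barriers start from the separated molecules; B3LYP-D3(BJ)/def2-SVP is the level of geometries, harmonic frequencies and energies alike; the gases are ideal, 1 atm each, 298.15 K; in this class two molecules meet at the saddle point. Three terms lead from the electronic barrier to the free energy of activation: zero-point energy, thermal enthalpy, and minus the temperature times the entropy, each as a change. On this step a correction of +14.3 kcal/mol links the electronic barrier, 3.2 kcal/mol, to the barrier in free energy, 17.5 kcal/mol. Two molecules become one unit at the saddle point, so free motion turns into vibration: the entropy term alone comes to +13.8 kcal/mol. The median of the corrections over 34 counted steps of this class is +13.3 kcal/mol; between +12.7 kcal/mol and +14.2 kcal/mol lie four of five; the step told here lies over that range. To estimate a further step of this class, add 13.3 kcal/mol to its electronic barrier and expect to be within 0.9 kcal/mol, as for at least four in five counted steps. Here: 3.2 kcal/mol plus 13.3 kcal/mol makes 16.5 kcal/mol, against 17.5 kcal/mol computed: 1.0 kcal/mol apart, outside the margin.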